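In `C(CCC(O)=O)/C=C\C[C@H]1[C@@H](O)C[C@H]([C@@H]1/C=C/[C@H](C#Cc1ccco1)[OH:5])O.c1n(C)c[n+:2]([C:1](C)=O)c1.C(C)(C([O-:8])=O)C>>[C@H]1([C@H](C/C=C\CCCC(O)=O)[C@@H](/C=C/[C@@H]([O:5][C:1](C)=O)C#Cc2occc2)[C@@H](C1)O)O.O=C([OH:8])C(C)C.c1n(c[n:2]c1)C`, where does H5 stand between O5 and O8 in the transition structure, and how close has O5 come to C1?

What happens here is an acyl transfer from an acyl imidazolium ion to an alcohol, with a carboxylate taking the proton.

Which atoms carry the change? O5 is the hydroxyl oxygen of the substrate, on the carbon that bears the alkyne with its furan ring and the alkene of the side chain, and H5 is the hydrogen on it. C1 is the carbonyl carbon of the acetyl group, bonded to N2, which bears the formal positive charge of the methylimidazolium ring. O8 is a carboxylate oxygen of the isobutyrate and bears its formal negative charge. O5-C1 forms and H5-O8 forms, while C1-N2 breaks and O5-H5 breaks. The two hydroxyl groups on the five-membered ring and the carboxylic acid of the other side chain stay as drawn.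

What do the two bonds that must break look like in the reactant? The calculation yields C1-N2 measuring 1.47 Å at the start of the path beside O5-H5 measuring 1.00 Å at the path's start.

Where do these atoms stand at the transition state? The optimised structure has 1.95 Å for O5-C1 and 1.20 Å for H5-O8 and 1.52 Å for C1-N2 and 1.21 Å for O5-H5 in the transition structure.

For the question that comes next, the bond orders are Wiberg's, taken from GFN2-xTB. How far has each bond changed at the saddle point? The two bonds that form show an O5-C1 bond order of 0.33 in the transition structure and an H5-O8 bond order of 0.44. The two bonds that break show a C1-N2 bond order of 0.83 and an O5-H5 bond order of 0.38.

What do the new bonds look like in the product? In the products the acetyl group stands on O5, the former H5 stands on O8 as part of isobutyric acid, and the methylimidazole is neutral. The computed structure has an O5-C1 distance of 1.37 Å at the end of the path and an H5-O8 distance of 0.99 Å at the product end of the path.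

How high is the barrier? Both energies and geometries are those of the neural network potential OrbMol v2. The potential imitates ωB97M-V/def2-TZVPD. Every electronic energy carries a correction from a small network trained on similar steps at the potential's target DFT level. For the energies, counting starts at the minimum on the reactant side, in gas-phase electronic energy; at the reactant end the molecules lie together as a single complex. The computation returns a 6.6 kcal/mol barrier. The barrier counts from one arrangement and conformer of the partners, and a lower one may exist.

Where does the step finish? It comes out with a -13.7 kcal/mol reaction energy, from the first minimum to the last, the products staying together as one complex. The electronic energies include no zero-point energy, while a hydrogen moves in this step. The drawing leaves out a hydrogen bond from a hydroxyl hydrogen that stays on its atom to O8, present at all three points. At the end of this path the imidazole has left the carbon; a shallow tetrahedral adduct on the way is not ruled out at the reference level.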